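`C[C@@H:7](c1cc(F)cc(F)c1)/[CH:4]=[CH:3]\[CH:8]=[CH2:2]`

H7-C2 forms and H7-C7 breaks: these are the bonds made and broken when `[CH2:2]=[CH:8]/[CH:3]=[CH:4]\[C@@H:7](C)c1cc(F)cc(F)c1` turns into `[CH3:2]/[CH:8]=[CH:3]\[CH:4]=[C:7](\C)c1cc(F)cc(F)c1`. H7 leaves C7, the carbon that carries the methyl group and the difluorophenyl ring, and arrives at C2, the methylene end of the chain. Between these two carbons lie C4, C3 and C8. C7-C4 rises to a double bond, C4-C3 drops to a single bond, C3-C8 rises to a double bond, and C8-C2 drops to a single bond. With labels, the whole step is `C[C@@H:7](c1cc(F)cc(F)c1)/[CH:4]=[CH:3]\[CH:8]=[CH2:2]>>C/[C:7](c1cc(F)cc(F)c1)=[CH:4]/[CH:3]=[CH:8]\[CH3:2]`.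

How high is the saddle point of this hydrogen shift, and what exactly is being counted? A convention comes before any answer: the level is ωB97M-V/def2-TZVP//B3LYP-D3(BJ)/def2-SVP in the gas phase and the energies are given in electronic energy, unless something else is named; a barrier is counted from the reactant at its lowest located minimum. On those terms the computed climb is a 37.7 kcal/mol barrier in electronic energy above the reactant at its lowest located minimum at ωB97M-V/def2-TZVP//B3LYP-D3(BJ)/def2-SVP in the gas phase.

What does zero-point energy do to it? With that term added, the same saddle point shows a 34.3 kcal/mol barrier in electronic energy with zero-point energy above the reactant at its lowest located minimum at ωB97M-V/def2-TZVP//B3LYP-D3(BJ)/def2-SVP in the gas phase.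

And the thermal terms? The next kind of energy yields a 33.8 kcal/mol barrier in enthalpy above the reactant at its lowest located minimum at ωB97M-V/def2-TZVP//B3LYP-D3(BJ)/def2-SVP in the gas phase. Seen as a shift, going from electronic energy to enthalpy at B3LYP-D3(BJ)/def2-SVP in the gas phase lowers the barrier, counted from the reactant at its lowest located minimum, by 3.9 kcal/mol.

Where does the free energy stand? In the harmonic treatment the result is a 35.8 kcal/mol barrier in free energy (harmonic, 1 atm) above the reactant at its lowest located minimum at ωB97M-V/def2-TZVP//B3LYP-D3(BJ)/def2-SVP in the gas phase.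

What if the soft vibrations are handled differently? In the treatment after Grimme, the entropy of each vibration is placed between that of a harmonic oscillator and that of a free rotor, closer to the rotor the softer the vibration is, while zero-point energy and enthalpy stay harmonic. Treated this way, the step has a 35.2 kcal/mol barrier in free energy (low modes after Grimme, 1 atm) above the reactant at its lowest located minimum at ωB97M-V/def2-TZVP//B3LYP-D3(BJ)/def2-SVP in the gas phase.

What do other levels say for the same geometries? Side by side, keeping the structures of the saddle point and of the minima on both sides as B3LYP-D3(BJ)/def2-SVP gave them, the barrier in electronic energy above the reactant at its lowest located minimum in the gas phase is 33.4 kcal/mol at B3LYP-D3(BJ)/def2-SVP, 34.2 kcal/mol at B3LYP-D3(BJ)/6-31G(d), 37.0 kcal/mol at M06-2X/6-311+G(d,p), 32.6 kcal/mol at PBE0-D3(BJ)/def2-TZVP and 37.7 kcal/mol at ωB97M-V/def2-TZVP. Against the level of the geometry itself, in electronic energy in the gas phase, the change from B3LYP-D3(BJ)/def2-SVP to M06-2X/6-311+G(d,p)//B3LYP-D3(BJ)/def2-SVP raises the barrier, counted from the reactant at its lowest located minimum, by 3.7 kcal/mol. For a further functional, in electronic energy in the gas phase, the change from B3LYP-D3(BJ)/def2-SVP to PBE0-D3(BJ)/def2-TZVP//B3LYP-D3(BJ)/def2-SVP moves the barrier, counted from the reactant at its lowest located minimum, by 0.7 kcal/mol, which counts as about the same. With the other small basis, in electronic energy in the gas phase, the change from B3LYP-D3(BJ)/def2-SVP to B3LYP-D3(BJ)/6-31G(d)//B3LYP-D3(BJ)/def2-SVP moves the barrier, counted from the reactant at its lowest located minimum, by 0.8 kcal/mol, which counts as about the same.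

One question is left: what does the standard state do to the harmonic free energy? For the other standard state the calculation gives a 35.8 kcal/mol barrier in free energy (harmonic, 1 M) above the reactant at its lowest located minimum at ωB97M-V/def2-TZVP//B3LYP-D3(BJ)/def2-SVP in the gas phase.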